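The diazo compound `Clc1ccc([CH:3]=[N+:8]=[N-:9])cc1` carries a chlorophenyl group and one hydrogen on C3, which heads the chain C3, N8, N9; N8 bears the formal plus charge and N9 the formal minus charge. The alkyne `CC[C:5]#[CH:4]` has one hydrogen on C4 and an ethyl group on C5. The product drawn is `CC[C:5]1=[CH:4][N:9]=[N:8][C@H:3]1c1ccc(Cl)cc1`.

The step drawn here, read from left to right, is a 1,3-dipolar cycloaddition of a diazo compound to an alkyne.

Which bonds form? Two: C3-C5 joins the aryl-bearing carbon to the ethyl-bearing carbon, and N9-C4 joins the end nitrogen to the hydrogen-bearing carbon. The product's ring runs through C3, C5, C4, N9 and N8.

What becomes of the multiple bonds at these atoms? C3-N8, a double bond in the diazo compound, is a single bond in the product. C5-C4, a triple bond in the alkyne, is a double bond there.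

What does the drawing show at the atoms of the product? The formal charges of N8 and N9 are gone. C3 has four different neighbours, namely hydrogen, the aryl carbon, N8 and C5, and the drawing fixes its configuration.

Every barrier here is an electronic energy at B3LYP-D3(BJ)/def2-SVP; the structures are the gas-phase ones throughout, and a solvent model is laid on them in single-point calculations; a barrier is counted from the separated molecules.

This step's barrier stands at 13.6 kcal/mol in the gas phase and at 14.7 kcal/mol in a conductor-like polarizable continuum model of toluene, and the shift is +1.1 kcal/mol.

With 739 steps of this class counted, the median of the shifts is +1.0 kcal/mol, and +0.1 kcal/mol to +1.7 kcal/mol is the span of eight in ten; this step is one of the counted; it lies within that span.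

For a further step that belongs to this class, the barrier in the gas phase plus 1.0 kcal/mol serves as the estimate of the one in the conductor-like model of toluene; the margin on that is 0.9 kcal/mol (so far does the span reach from its median); such a margin leaves the continuum model's own error aside; the margin of this class is larger than half of its median shift (0.9 kcal/mol against 1.0 kcal/mol): in eight of ten counted steps the barrier shifts the same way, by +0.1 kcal/mol at one end and +1.7 kcal/mol at the other, so the class gives the direction and not the size.

Taking this step as the case, 13.6 kcal/mol plus 1.0 kcal/mol is 14.6 kcal/mol, and the calculation in the conductor-like model of toluene has 14.7 kcal/mol; the gap, 0.1 kcal/mol, lies inside the margin; the barrier in the gas phase, left as it is, lies 1.1 kcal/mol from the value computed in the conductor-like model of toluene.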